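I begin with what the forecaster could see. It had the two reactants, `CCC` and `C#CC(N)O`, and the two products, `C=CC` and `C=CC(N)O`. It had the list of bonds that change. It had no length, no energy and no bond order from any calculation.

I read the structures myself. The labelled reaction is `C[CH2:6][CH3:1].NC(O)[C:7]#[CH:4]>>C[CH:6]=[CH2:1].NC(O)[CH:7]=[CH2:4]`. C6 carries H6 and C1 carries H1 in the reactant. C7 and C4 are the two alkyne carbons, and C7 bears the carbon with the amino and hydroxyl groups. C6-H6 breaks. C1-H1 breaks. C7-H6 forms. C4-H1 forms. C6-C1 rises to a double bond. C7-C4 drops to a double bond. The reacting atoms form a ring of six atoms at the transition state.

Now the forecaster's reasoning. The forecaster reasoned that two strong bonds from carbon to hydrogen would have to be stretched strongly. It reasoned that orbital overlap should be poor when a saturated hydrocarbon gives up two hydrogen atoms. From this it expected a high barrier, even though it thought that the energy balance of the step should be favourable. The forecaster thought that the group on C7 would change the picture only slightly. For the geometry it guessed a stretched value for the breaking bond C1-H1 and a somewhat greater one for the forming bond C7-H6. With such lengths the forecaster expected a transition state in the middle between the two sides, so its guess was central.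

The RGD1 data set gives the saddle point and the energies: electronic energies at B3LYP-D3/TZVP in the gas phase, each side as the set optimised it, each molecule on its own. Ours, on the set's geometries, are the bond orders (Wiberg, IAO basis) and the IAO charges, at B3LYP-D3(BJ)/def2-SVP. The set assigned the saddle point to this reaction with a trained classifier, and it reports no path followed from it at a DFT level.

I take the geometry first and the energies afterwards. The forming bond at the substituted alkyne carbon comes up: the optimised saddle point has C7-H6 at 1.37 Å at the transition state. On that length, the forecast of 1.48 Å for C7-H6 was 0.11 Å too long, which counts as a hit. Next I look at the bond from the methyl carbon to its hydrogen, and I find C1-H1 at 1.31 Å. The forecast of 1.40 Å for C1-H1 was 0.09 Å too long, which counts as a hit. The other two lengths complete the ring: C4-H1 at 1.44 Å and C6-H6 at 1.34 Å.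

How far has each bond come at the saddle point? For the forming pair: C7-H6 has made 46% of its change in bond order, and C4-H1 has made 42% of its change in bond order. For the breaking pair: C6-H6 has made 48% of its change in bond order, and C1-H1 has made 43% of its change in bond order. One figure covers all four: on average the four forming and breaking bonds stand at 45% of their change in bond order. The two carbon-carbon bonds of the ring show C6-C1 with a bond order of 1.29 and C7-C4 with a bond order of 2.32. Where the saddle point stands between the two sides: the blind forecast that the transition state would be central holds: the saddle point is central.

Now the energies. The balance of the step comes out as a reaction energy of -15.1 kcal/mol. For the back reaction there is a reverse barrier above the separate products that comes to 57.3 kcal/mol. In the forward direction the data set has a barrier of 42.2 kcal/mol above the separate reactants. As for the height, the blind forecast of 57.0 kcal/mol for the barrier was 14.8 kcal/mol too high.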